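Exam question: for the step `O=CC[C:3](CC=O)=[O+:5][O-:6].FC(F)C[OH:4]>>O=CC[C:3](CC=O)([O:5][OH:6])[O:4]CC(F)F`, follow the path from the reactant end to the product end, and state where the transition state lies, how high the barrier is and whether the bonds change together or one after the other.

Two bonds have to form and one has to break: C3-O4 forms, O6-H4 forms and O4-H4 breaks. C3-O5 drops to a single bond. In the carbonyl oxide `O=CC[C:3](CC=O)=[O+:5][O-:6]`, C3 carries two arms, each a methylene group ending in an aldehyde group, and it has a double bond to O5. O5 bears the formal positive charge, and O6, joined to O5, bears the formal negative charge. In the alcohol `[OH:4]CC(F)F`, O4 bears H4 and a methylene group whose neighbouring carbon carries two fluorine atoms. O4 has to end up on C3, so H4 has to move from O4 to O6. In `O=CC[C:3](CC=O)([O:5][OH:6])[O:4]CC(F)F`, C3 has single bonds to the two arms, to O4 and to O5, the chain runs from O5 through O6 to H4, and both formal charges are gone. The two aldehyde groups and the two fluorine atoms are drawn alike on both sides.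

As drawn, from left to right, this step is an addition of the O-H bond of a single water or alcohol molecule across a carbonyl oxide, computed in the gas phase.

Unless something else is named, an energy here is an electronic energy at B3LYP-D3(BJ)/def2-SVP in the gas phase and a barrier is counted from the complex of the two partners. Throughout, by bond order is meant the Wiberg bond order in the IAO basis. The path runs in one stage.

Where on the path does the transition state lie? The transition state lies at 30% of the stretch of the path in which the bonds change. Around H4 and C3, the point at 30% of the stretch of the path in which the bonds change has an electronic energy at B3LYP-D3(BJ)/def2-SVP in the gas phase of 10.9 kcal/mol above the complex of the two partners, with 2.10 Å for C3-O4 (bond order 0.29), 1.31 Å for O6-H4 (0.38), 1.15 Å for O4-H4 (0.50).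

How high is the barrier? The climb comes out as a 10.9 kcal/mol barrier above the complex of the two partners, in electronic energy at B3LYP-D3(BJ)/def2-SVP in the gas phase. Beside it stands an 11.0 kcal/mol barrier above the complex of the two partners, in electronic energy at ωB97M-V/def2-TZVP//B3LYP-D3(BJ)/def2-SVP in the gas phase.

How far have C3-O4, O6-H4 and O4-H4 come at the transition state? Early or late is judged here by the bond orders: on average the three forming and breaking bonds have come 31% of their way at the transition state (early under 40%, late over 60%), which makes it early; the place on the way, in per cent of the stretch, is a second measure. At the transition state, C3-O4, O6-H4 and O4-H4 are about equally far along.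

Do the bonds change together or one after the other? Along the path O6-H4 and O4-H4 change together. Bond by bond, O6-H4 reaches half of its change at 34% of the stretch of the path in which the bonds change, O4-H4 reaches half of its change at 34% of that stretch, and C3-O4 reaches half of its change at 42% of that stretch.

Turning to C3-O4 and the two bonds of H4, the point at 96% of the stretch of the path in which the bonds change has an electronic energy at B3LYP-D3(BJ)/def2-SVP in the gas phase of 17.6 kcal/mol below the complex of the two partners, with 1.46 Å for C3-O4 (bond order 0.90), 0.98 Å for O6-H4 (0.81), 1.90 Å for O4-H4 (0.05).

From the point at 96% of that stretch the energy has 5.0 kcal/mol yet to fall to the minimum at the product end of the path. The step comes with a reaction energy of -22.6 kcal/mol between the minima at the two ends of the path, in electronic energy at B3LYP-D3(BJ)/def2-SVP in the gas phase.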